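A: Take the groups around the reacting atoms in `CCOC(=O)[C:9](/[CH:6]=[CH:8]/COC[CH:1]=[CH2:2])=[CH2:7]>>CCOC(=O)[C:9]1=[CH:6][C@@H:8]2COC[C@H:1]2[CH2:2][CH2:7]1`. C9 carries the ester group and is joined to C6 and to the methylene end C7. C8 carries a chain that runs through a methylene, the ether oxygen and a second methylene to C1, and C2 is a methylene end.

B: Which bonds change as drawn?

A: C8-C1 forms, and C7-C2 forms in the same step. C6-C9 rises to a double bond. C8-C6 drops to a single bond, C9-C7 drops to a single bond, and C1-C2 drops to a single bond. The product has a six-membered carbon ring fused to a five-membered ring that holds the ether oxygen.

B: And the name of the step?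

A: The step drawn here, read from left to right, is an intramolecular Diels-Alder reaction.

B: Where do the structures of the path come from?

A: The saddle point and the minima on both sides were optimised at B3LYP-D3(BJ)/def2-SVP, and at that saddle point the ring fusion is trans. Every other level here is a single point on those structures.

B: Two questions are open, then. How high is the barrier at each level, and how far apart are the numbers?

A: What follows is electronic energy at B3LYP-D3(BJ)/def2-SVP in the gas phase, with each barrier counted from the reactant at its lowest located minimum, wherever nothing else is named. The step faces a barrier that comes to 18.6 kcal/mol above the reactant at its lowest located minimum, in electronic energy at B3LYP-D3(BJ)/def2-SVP in the gas phase.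

B: And the single points?

A: One of them gives a barrier that comes to 16.4 kcal/mol above the reactant at its lowest located minimum, in electronic energy at PBE0-D3(BJ)/def2-SVP//B3LYP-D3(BJ)/def2-SVP in the gas phase. The remaining one gives a barrier that comes to 22.7 kcal/mol above the reactant at its lowest located minimum, in electronic energy at ωB97M-V/def2-TZVP//B3LYP-D3(BJ)/def2-SVP in the gas phase.

B: Now the reaction energies, from the open chain to the fused rings.

A: The level of the optimisation gives a reaction energy of -36.8 kcal/mol between the reactant and the product, each at its lowest located minimum, in electronic energy at B3LYP-D3(BJ)/def2-SVP in the gas phase. The next single point gives a reaction energy of -47.7 kcal/mol between the reactant and the product, each at its lowest located minimum, in electronic energy at PBE0-D3(BJ)/def2-SVP//B3LYP-D3(BJ)/def2-SVP in the gas phase. The remaining one gives a reaction energy of -40.3 kcal/mol between the reactant and the product, each at its lowest located minimum, in electronic energy at ωB97M-V/def2-TZVP//B3LYP-D3(BJ)/def2-SVP in the gas phase.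

B: Back to the barrier. How far does the first single point stand from the level of the optimisation?

A: With B3LYP-D3(BJ)/def2-SVP as the reference, PBE0-D3(BJ)/def2-SVP//B3LYP-D3(BJ)/def2-SVP gives a barrier, counted from the reactant at its lowest located minimum, that is 2.2 kcal/mol lower, in electronic energy in the gas phase.

B: And the other one?

A: With B3LYP-D3(BJ)/def2-SVP as the reference, ωB97M-V/def2-TZVP//B3LYP-D3(BJ)/def2-SVP gives a barrier, counted from the reactant at its lowest located minimum, that is 4.1 kcal/mol higher, in electronic energy in the gas phase.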